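Seeing `C=[N:7][CH2:6][CH:1](N)[N:3](C)N` set beside `N[CH:1]=[CH2:6]` and `C=[N:7][N:3](C)N`, the forecaster thought at once of a four-centre fragmentation. The forecaster reasoned that such a four-electron process in a small ring of reacting atoms has no favourable orbital match. It reasoned further that the products would trade two fairly strong carbon-nitrogen bonds for a weak nitrogen-nitrogen bond and a carbon-carbon pi bond. From these two considerations a demanding climb was expected, and the forecaster committed to a value for it.

On the geometry, the forecaster argued that the amino group on C1 could stabilise developing cationic character at that carbon. C1-N3 was therefore expected to stretch a great deal at the transition state. The forecaster thought that C6-N7 lacks such assistance. It reasoned that N7 would have to release C6 while meeting the lone pair of N3, and that this encounter would be repulsive. Both carbon-nitrogen bonds were accordingly expected to be strongly elongated, with C1-N3 expected to be the somewhat longer of the two. Because both breaking bonds should be heavily stretched in an energetically costly step, the forecaster concluded that the transition state would be late.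

What the drawn structures themselves show can be said briefly. In the reactant, C1 carries an amino group and the hydrazine nitrogen N3, which in turn bears a methyl group and a further amino group. C1 is bonded to the methylene carbon C6, and C6 to the imine nitrogen N7. Between reactant and products, C1-N3 breaks and C6-N7 breaks, while N3-N7 forms. C1-C6 rises to a double bond in the enamine product. The reacting atoms C1, C6, N7 and N3 form a ring of four atoms at the transition state.

Bond orders (Wiberg, IAO basis) and IAO charges are ours, at B3LYP-D3(BJ)/def2-SVP on the geometries of the RGD1 data set. The saddle point and the energies are that set's own: electronic energies at B3LYP-D3/TZVP in the gas phase, each side as the set optimised it, each molecule on its own. The set assigned the saddle point to this reaction with a trained classifier, and it reports no path followed from it at a DFT level.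

The geometry of the saddle point is the natural place to begin the comparison. For the bond next to the amino group, the optimised structure has C1-N3 at 2.06 Å at the transition state. The forecast of 2.40 Å for C1-N3 is 0.34 Å longer than the calculated value. Its partner on the other side of the ring appears with C6-N7 at 1.57 Å. Regarding that second distance, the forecast of 2.10 Å for C6-N7 is 0.53 Å longer than the calculated value. The two lengths can be set side by side: C1-N3 at the transition state, 2.06 Å, is longer than C6-N7, 1.57 Å. The new contact between the two nitrogen atoms is found as N3-N7 at 1.52 Å at the transition state.

Bond orders describe the same picture in another currency. The analysis assigns a bond order of 0.36 for C1-N3 and a bond order of 0.83 for C6-N7. For the remaining two edges of the ring it yields a bond order of 0.86 for N3-N7 and a bond order of 1.08 for C1-C6. Expressed as shares of each bond's change between reactant and products, N3-N7 stands at 73% of its change in bond order, and C1-N3 stands at 63% of its change in bond order. For the third bond, C6-N7 stands at 17% of its change in bond order. At the transition state, C1-N3 is further along than C6-N7. On average the three forming and breaking bonds stand at 51% of their change in bond order at the transition state. As to where the saddle point lies between the two sides: the blind forecast that the transition state would be late does not hold: the saddle point is central.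

The energies remain. The data set reports a reaction energy of 25.3 kcal/mol. For the back reaction it has a reverse barrier of 63.8 kcal/mol above the separate products. In the forward direction the calculation gives a barrier above the reactant that comes to 89.1 kcal/mol. On this quantity, the blind forecast of 85.0 kcal/mol for the barrier lies 4.1 kcal/mol under the calculated value.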